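In `CC(=O)[C:6]#[N+:9][O-:2].CS[C:1]#[CH:4]>>CS[c:1]1[o:2][n:9][c:6](C(C)=O)[cH:4]1`, an acetyl group sits on C6 through its carbonyl carbon, a methylthio group sits on C1 through its sulfur atom, and C4 carries one hydrogen. The step drawn here, read from left to right, is a 1,3-dipolar cycloaddition of a nitrile oxide to an alkyne. The left side holds two molecules. The nitrile oxide `CC(=O)[C:6]#[N+:9][O-:2]` has a triple bond C6-N9; N9 bears a formal positive charge, and O2, bonded to N9, bears a formal negative charge. The alkyne `[CH:4]#[C:1]SC` has a triple bond C4-C1 at the end of its chain. The right side holds one molecule, `CS[c:1]1[cH:4][c:6](C(C)=O)[n:9][o:2]1`, an isoxazole: a five-membered ring of one oxygen, one nitrogen and three carbons. Two bonds form: C6-C4 joins the carbon bearing the acetyl group to the carbon bearing the hydrogen, and O2-C1 joins the oxygen to the carbon bearing the methylthio group. In the ring as written with alternating bonds, C6-N9 drops to a double bond and C4-C1 drops to a double bond. The formal charges on N9 and O2 are gone on the product side. There C4 stands in the ring between C6 and C1, and this one carbon with its hydrogen separates the ring positions of the acetyl and methylthio groups. In this class two molecules become one; the two reaction energies told here are taken between the separate, relaxed molecules of the two sides, as the product side's energy less the reactant side's; the level is B3LYP-D3(BJ)/def2-SVP in the gas phase, for geometries and harmonic frequencies too; 298.15 K, every species an ideal gas at 1 atm. This step's reaction energy: -84.5 kcal/mol in electronic energy, -66.4 kcal/mol in free energy; the correction is +18.1 kcal/mol. +14.8 kcal/mol is the entropy term by itself: two freely moving molecules have become one, which trades translation and rotation for vibration; zero-point energy and thermal enthalpy make up the other +3.3 kcal/mol of the correction. Class aside, over 22,021 computed steps in which two molecules become one, none larger than 28 non-hydrogen atoms, the corrections centre on a median of +18.1 kcal/mol, with four in five between +16.1 kcal/mol and +19.7 kcal/mol; where no class is known, add 18.1 kcal/mol to the electronic reaction energy and keep a margin of 2.0 kcal/mol. That count is mostly of cycloadditions, though, and a whole class of any kind can lie outside its margin, often at about 15 kcal/mol. Within the class, over 231 counted steps, the correction has its median at +18.6 kcal/mol; +17.1 kcal/mol to +20.4 kcal/mol holds four of five; the step told here stands inside that range. The finer rule puts the reaction energy in free energy of a further step of the class at its electronic reaction energy plus 18.6 kcal/mol, margin 1.8 kcal/mol, that range's farthest reach from its median; neither margin says how accurate a reaction energy is at this level: each measures the spread of the correction. For this step the coarser estimate, -66.4 kcal/mol, meets the computed value to the tenth. By the class's rule the estimate is -84.5 kcal/mol plus 18.6 kcal/mol, or -65.9 kcal/mol: a gap of 0.5 kcal/mol to the computed -66.4 kcal/mol, inside that rule's margin of 1.8 kcal/mol; here the coarser rule comes nearer.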